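How high is the barrier of the step `CC[C:6]#[N+:7][S-:8].COC(=O)[C:5](C1CC1)=[O:3]>>CC[C:6]1=[N:7][S:8][O:3][C@:5]1(C(=O)OC)C1CC1`, and how far does that number differ from one level of theory to the next?

Two bonds have to form, C6-C5 and S8-O3, and no bond has to break outright. C5-O3 drops to a single bond. C6-N7 is a triple bond in the left-hand partner and a double bond in the product. C6 carries the ethyl group, and S8 is the negatively charged end of that partner, with the positive charge on N7. C5 carries the cyclopropyl ring and the methyl ester group, and O3 is the oxygen doubly bonded to it. The atoms C6, N7, S8, O3 and C5 make up the five-membered ring of the product. As drawn, from left to right, this step is a 1,3-dipolar cycloaddition of a nitrile sulfide to a carbonyl group. This way round is one of two ways in which these two partners could add; calculation alone does not settle which way such partners take in an experiment.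

The saddle point, which has the ester carbonyl group s-trans to the reacting C5-O3 double bond, and the minima on both sides were optimised at B3LYP-D3(BJ)/def2-SVP. Every other level is a single point on those geometries. What barrier and what reaction energy does each level give? In which direction does each shift against the geometry's own level go, and how large is it?

Energies are given in electronic energy at B3LYP-D3(BJ)/def2-SVP in the gas phase and a barrier is counted from the separated molecules, unless something else is named. The answer starts from the geometry's own level, where the step has a barrier of 9.9 kcal/mol at B3LYP-D3(BJ)/def2-SVP in the gas phase, in electronic energy, above the separated molecules. The step also comes with a -14.1 kcal/mol reaction energy at B3LYP-D3(BJ)/def2-SVP in the gas phase, in electronic energy, between the separate, relaxed molecules of the two sides.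

Which numbers come with a change of basis set alone? That single point gives a barrier of 11.4 kcal/mol at B3LYP-D3(BJ)/6-31G(d)//B3LYP-D3(BJ)/def2-SVP in the gas phase, in electronic energy, above the separated molecules. It pairs this barrier with a -13.4 kcal/mol reaction energy at B3LYP-D3(BJ)/6-31G(d)//B3LYP-D3(BJ)/def2-SVP in the gas phase, in electronic energy, between the separate, relaxed molecules of the two sides. Set against B3LYP-D3(BJ)/def2-SVP, B3LYP-D3(BJ)/6-31G(d)//B3LYP-D3(BJ)/def2-SVP raises the barrier, counted from the separated molecules, by 1.5 kcal/mol; both barriers are in electronic energy in the gas phase.

Now functional and basis set both change, and the first such level yields a barrier of 11.1 kcal/mol at PBE0-D3(BJ)/def2-TZVP//B3LYP-D3(BJ)/def2-SVP in the gas phase, in electronic energy, above the separated molecules. Alongside it stands a -21.9 kcal/mol reaction energy at PBE0-D3(BJ)/def2-TZVP//B3LYP-D3(BJ)/def2-SVP in the gas phase, in electronic energy, between the separate, relaxed molecules of the two sides. Set against B3LYP-D3(BJ)/def2-SVP, PBE0-D3(BJ)/def2-TZVP//B3LYP-D3(BJ)/def2-SVP raises the barrier, counted from the separated molecules, by 1.2 kcal/mol; both barriers are in electronic energy in the gas phase.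

A further functional with its own basis set brings a barrier of 16.3 kcal/mol at M06-2X/6-311+G(d,p)//B3LYP-D3(BJ)/def2-SVP in the gas phase, in electronic energy, above the separated molecules. Beside that barrier stands a -15.5 kcal/mol reaction energy at M06-2X/6-311+G(d,p)//B3LYP-D3(BJ)/def2-SVP in the gas phase, in electronic energy, between the separate, relaxed molecules of the two sides. Set against B3LYP-D3(BJ)/def2-SVP, M06-2X/6-311+G(d,p)//B3LYP-D3(BJ)/def2-SVP raises the barrier, counted from the separated molecules, by 6.4 kcal/mol; both barriers are in electronic energy in the gas phase.

The last level of the series has a barrier of 16.9 kcal/mol at ωB97X-D/def2-TZVP//B3LYP-D3(BJ)/def2-SVP in the gas phase, in electronic energy, above the separated molecules. With it comes a -18.2 kcal/mol reaction energy at ωB97X-D/def2-TZVP//B3LYP-D3(BJ)/def2-SVP in the gas phase, in electronic energy, between the separate, relaxed molecules of the two sides. Set against B3LYP-D3(BJ)/def2-SVP, ωB97X-D/def2-TZVP//B3LYP-D3(BJ)/def2-SVP raises the barrier, counted from the separated molecules, by 7.0 kcal/mol; both barriers are in electronic energy in the gas phase.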